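Start at the reactant end of the path, with every bond still as drawn on the left of this scheme: `COC[C:10]#[N+:6][CH-:1][C:8]1=[C:3]([CH3:7])CCC1>>COC/[CH:10]=[N:6]/[CH:1]=[C:8]1/CCC[C:3]1=[CH2:7]`. On the left, C10 carries a methoxymethyl group and is triply bonded to N6, which bears a positive formal charge. N6 is joined to C1, which bears a negative formal charge and one hydrogen. C1 stands on C8, a member of a five-membered ring, and C8 is doubly bonded to its ring neighbour C3. C3 carries the methyl carbon C7, and H7 is one of the three hydrogens on C7.

On the right, the former H7 stands on C10. H7-C7 breaks and H7-C10 forms, which leaves C7 with two hydrogens and gives C10 one. C7-C3 rises to a double bond, C8-C1 rises to a double bond, C3-C8 drops to a single bond, and N6-C10 drops from a triple to a double bond. The chain that links the two carbons runs C7, C3, C8, C1, N6, C10, and the ring keeps its five atoms on both sides. As drawn, from left to right, this step is a [1,6] shift of hydrogen from a methyl group, cis to the dipole on the far carbon of the vinyl group, to the nitrile carbon of a C-vinyl nitrile ylide, giving a 2-azatriene.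

From here on the calculation speaks for the numbers. Unless something else is named, an energy here is an electronic energy at B3LYP-D3(BJ)/def2-SVP in the gas phase and a barrier is counted from the minimum at the reactant end of the path. The bond orders are of Wiberg's kind, in the IAO basis. How far does H7 stand from C10 and from C7 near the start of the stretch in which the bonds change? At 3% of the stretch of the path in which the bonds change, the electronic energy at B3LYP-D3(BJ)/def2-SVP in the gas phase is 5.1 kcal/mol above the minimum at the reactant end of the path, with H7-C10 at 2.08 Å (bond order 0.05), H7-C7 at 1.11 Å (0.90).

The path has a single stage. Where on that stretch does the transition state lie? The transition state comes at 55% of the stretch of the path in which the bonds change. How far have the bond changes come there? Judged by how far the bond changes have come at the transition state, 46% on average (under 40% early, over 60% late), the transition state is central; the per cent of the stretch says where it lies on the way, which is another measure.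

What do H7, C7 and C10 look like at the transition state? At 55% of the stretch of the path in which the bonds change, the electronic energy at B3LYP-D3(BJ)/def2-SVP in the gas phase is 12.9 kcal/mol above the minimum at the reactant end of the path, with H7-C10 at 1.39 Å (bond order 0.42), H7-C7 at 1.33 Å (0.50). At 55% of that stretch the path is not yet at its end: the energy there lies 28.1 kcal/mol above the minimum at the product end of the path. For the step as a whole there is a reaction energy of -15.2 kcal/mol at B3LYP-D3(BJ)/def2-SVP in the gas phase, in electronic energy, between the minima at the two ends of the path.

How high, finally, is the barrier of this step? The climb comes out as a 12.9 kcal/mol barrier at B3LYP-D3(BJ)/def2-SVP in the gas phase, in electronic energy, above the minimum at the reactant end of the path, and beside it stands a 16.2 kcal/mol barrier at ωB97M-V/def2-TZVP//B3LYP-D3(BJ)/def2-SVP in the gas phase, in electronic energy, above the minimum at the reactant end of the path.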